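`N[C:5](=[CH2:3])[CH:1](N)[OH:9]`

The bond to make is C3-O9 and the bond to break is C1-O9, and the board holds both ends of the step: `N[C:5](=[CH2:3])[CH:1](N)[OH:9]>>N/[C:5]([CH2:3][OH:9])=[CH:1]\N`. Let us read it slowly. On the left, C1 carries an amino group and the oxygen O9, C5 carries the other amino group, and C3 is a methylene end doubly bonded to C5. On the right, O9 sits on C3, and C1 keeps its amino group. C3-C5 drops to a single bond and C5-C1 rises to a double bond. So the oxygen has changed carbons across the three-carbon chain. At the saddle point the reacting atoms form a ring of four atoms.

We have the saddle point and the minima on both sides as optimised at B3LYP-D3(BJ)/def2-SVP, in the gas phase. Every other level on our list is a single point on those geometries. That leaves us with some open questions. How high is the barrier for this step? How far does the number differ from level to level? And what lies between the two ends of the path?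

We need a convention for the energies: barriers are counted from the minimum at the reactant end of the path; unless something else is named they are given in electronic energy, in the gas phase, at B3LYP-D3(BJ)/def2-SVP. For the passage of O9 from C1 to C3, the geometry's own level has a barrier in electronic energy above the minimum at the reactant end of the path at B3LYP-D3(BJ)/def2-SVP in the gas phase that comes to 62.9 kcal/mol. We begin the other levels with the one that carries the same name minus the dispersion term. Its single point yields a barrier in electronic energy above the minimum at the reactant end of the path at B3LYP/def2-SVP//B3LYP-D3(BJ)/def2-SVP in the gas phase that comes to 63.3 kcal/mol. Next on the board is a level with another functional and another basis set, and there the step has a barrier in electronic energy above the minimum at the reactant end of the path at M06-2X/def2-TZVP//B3LYP-D3(BJ)/def2-SVP in the gas phase that comes to 65.7 kcal/mol. The last level keeps that basis set and names a third functional. Its single point assigns the step a barrier in electronic energy above the minimum at the reactant end of the path at ωB97M-V/def2-TZVP//B3LYP-D3(BJ)/def2-SVP in the gas phase that comes to 62.1 kcal/mol.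

Now the two ends of the path. The reactant `C=C(N)C(N)O` and the product `N/C=C(\N)CO` stand apart by a reaction energy in electronic energy between the minima at the two ends of the path at B3LYP-D3(BJ)/def2-SVP in the gas phase that comes to 4.9 kcal/mol. In the list's next entry the pair has a reaction energy in electronic energy between the minima at the two ends of the path at B3LYP/def2-SVP//B3LYP-D3(BJ)/def2-SVP in the gas phase that comes to 4.4 kcal/mol. The entry after that gives the pair a reaction energy in electronic energy between the minima at the two ends of the path at M06-2X/def2-TZVP//B3LYP-D3(BJ)/def2-SVP in the gas phase that comes to 4.6 kcal/mol. The list closes with a reaction energy in electronic energy between the minima at the two ends of the path at ωB97M-V/def2-TZVP//B3LYP-D3(BJ)/def2-SVP in the gas phase that comes to 5.1 kcal/mol.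

Back to the saddle point, and we set each level against the geometry's own, in the same order. What does the dispersion term do to this barrier? At B3LYP-D3(BJ)/def2-SVP, in electronic energy, the D3(BJ) dispersion term moves the barrier, counted from the minimum at the reactant end of the path, by 0.4 kcal/mol, which counts as about the same. Then we turn to the second functional on our list. Going from B3LYP-D3(BJ)/def2-SVP to M06-2X/def2-TZVP//B3LYP-D3(BJ)/def2-SVP, in electronic energy in the gas phase, raises the barrier, counted from the minimum at the reactant end of the path, by 2.8 kcal/mol. One level remains on the board. Going from B3LYP-D3(BJ)/def2-SVP to ωB97M-V/def2-TZVP//B3LYP-D3(BJ)/def2-SVP, in electronic energy in the gas phase, moves the barrier, counted from the minimum at the reactant end of the path, by 0.8 kcal/mol, which counts as about the same.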